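`N#CC[N:2]=[N+:9]=[N-:5].C[C:7](C)=[CH2:3]>>C[C:7]1(C)[N:2](CC#N)[N:9]=[N:5][CH2:3]1`

`N#CC[N:2]=[N+:9]=[N-:5].C[C:7]([N+](=O)[O-])=[CH2:3]>>C[C@@:7]1([N+](=O)[O-])[N:2](CC#N)[N:9]=[N:5][CH2:3]1`

The pair shown is made of two reactions of a single class: from left to right as drawn, a 1,3-dipolar cycloaddition of an azide to an alkene each time.

The methyl member and the nitro member start from the same azide, a chain of three nitrogens, N2, N9 and N5, with a cyanomethyl group on N2. On the left-hand side, each member has that azide and an alkene as two separate molecules. The alkene's double bond runs from C7 to its methylene end, C3, and C7 carries one methyl group in both alkenes. On the right-hand side, each member has one molecule, a five-membered ring made of C7, N2, N9, N5 and C3. The right-hand side has two bonds that the left-hand side has not: N2-C7 and N5-C3 are new bonds in both members. No bond breaks. C7-C3 drops to a single bond, and N2-N9 drops to a single bond. The one group that changes is the second substituent on C7: a methyl group in the methyl member, a nitro group in the nitro member. On the left-hand side it sits directly on the alkene carbon C7, and on the right-hand side it sits on the same atom in the ring, where C7 is now bonded to N2 and C3. C7 is an atom whose bonds change.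

Which member has the lower, that is the more negative, reaction energy is said only for differences above 1.0 kcal/mol; the structures of reactants and products were optimised once, at B3LYP-D3(BJ)/def2-SVP, and their harmonic frequencies come from that level too; right-hand side less left-hand side, taken between the separate, relaxed molecules of the two sides: that is either member's reaction energy; the level B3LYP-D3(BJ)/def2-SVP and the gas phase are common to the four reaction energies; in the zero-point-corrected energy each molecule's electronic energy is raised by the zero-point energy of its harmonic vibrations.

The methyl member has a reaction energy of -30.1 kcal/mol in electronic energy, the nitro member one of -31.5 kcal/mol; the two differ by 1.4 kcal/mol, with the nitro member the lower.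

The reaction energies in the zero-point-corrected energy are -25.8 kcal/mol (the methyl member) and -27.9 kcal/mol (the nitro member); the two differ by 2.1 kcal/mol, with the nitro member the lower.

The difference, the nitro member's reaction energy less the methyl member's, is itself a reaction energy: that of a formal exchange, the nitro member's reaction run forwards and the methyl member's run backwards.

The shifts from electronic energy to the zero-point-corrected energy are +4.3 kcal/mol (the methyl member) and +3.6 kcal/mol (the nitro member): the difference goes from -1.4 kcal/mol to -2.1 kcal/mol, a change of 0.7 kcal/mol.

The count for this class covers 490 pairs built from 505 reactions: 0.2 kcal/mol is the median size of a difference's change, 4.1 kcal/mol that of a reaction energy's shift; in eight pairs out of ten the change is 0.4 kcal/mol or less; ranking is possible in electronic energy for 350 pairs: in the zero-point-corrected energy the ranking comes out the same in 336, opposite in none, too close to call in 14; this pair was itself counted.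

Given a further pair from this class, take the difference as it stands in electronic energy and use that value in the zero-point-corrected energy: eight pairs out of ten stay within 0.4 kcal/mol; of the 350 ranked pairs the ranking survives in 336; single reaction energies are shifted at least twice as much, 4.1 kcal/mol against 0.2 kcal/mol in the median; agreement between the two settings is counted; the accuracy of the harmonic treatment is a separate matter.

In this pair the difference changes by 0.7 kcal/mol, outside the rule's 0.4 kcal/mol; in electronic energy as in the zero-point-corrected energy, the lower reaction energy belongs to the nitro member.

How often such an estimate holds was counted on some computed cases of the class; for further cases it may hold less often.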